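`FC(F)c1cc[c:3]([N:7]=[N+:8]=[N-:4])[n:1]c1`

One new bond has to be made, N1-N4, and no bond has to be broken. N1 is the ring nitrogen of the pyridine in the reactant `[N-:4]=[N+:8]=[N:7][c:3]1ccc(C(F)F)c[n:1]1`, and N4 is the terminal nitrogen of the azide group on the neighbouring ring carbon C3. With the reacting atoms labelled, the reactant reads `FC(F)c1cc[c:3]([N:7]=[N+:8]=[N-:4])[n:1]c1`. The azide chain runs from C3 through N7 and N8 to N4. As drawn, N8 is the central nitrogen and carries a formal positive charge, and N4 carries a formal negative charge. The reaction involves one molecule and no partner: the end of the chain bonds to a ring atom of the same molecule. The pyridine ring has one further substituent, a difluoromethyl group. The ring carbon that bears it is separated from N1 by one unsubstituted ring carbon and from C3 by two, and the group stands neither on a reacting atom nor next to one. The whole change, with labels, is `FC(F)c1cc[c:3]([N:7]=[N+:8]=[N-:4])[n:1]c1>>FC(F)c1cc[c:3]2[n:7][n:8][n:4][n:1]2c1`. As N1-N4 forms, C3-N7 gains double-bond character, and N8-N4 remains in the molecule as a link of the new ring. The product `FC(F)c1cc[c:3]2[n:7][n:8][n:4][n:1]2c1` has two fused rings and carries no formal charges. One ring is the original six-membered ring; the other is a five-membered ring of four nitrogen atoms and one carbon atom. Going round the new ring, the atoms are C3, N7, N8, N4 and N1. N1 and C3 belong to both rings, and N1 now has three bonded neighbours: C3, N4 and a ring carbon. The difluoromethyl group stays on its ring carbon, in the six-membered ring of the product.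

53 reactions that we have computed ourselves make up a card of this reaction's class: each, as drawn, an azide-tetrazole ring closure, each with a path that joins its two ends; all of them start from a 2-azidopyridine with a group at position 5. The level is ωB97M-V/def2-TZVP//B3LYP-D3(BJ)/def2-SVP in the gas phase, the energies are electronic, and a barrier counts from the minimum at the reactant end of the path. From 19.9 kcal/mol to 20.5 kcal/mol run the middle eight tenths of the card's barriers; the median of all is 20.2 kcal/mol. With each member left out in turn, the median of the others misses its barrier by 0.2 kcal/mol on the mean and comes within two kcal/mol for 100% of them. This reaction's own estimate, made without it, is 20.2 kcal/mol. Computed for this reaction itself, the barrier is 20.4 kcal/mol. This barrier lies at the upper edge of the span in which eight of ten of the card's barriers lie. The estimate missed by 0.2 kcal/mol, too low; that is about as large as the card's mean error of 0.2 kcal/mol. At the saddle point, N1-N4 measures 1.97 Å to 1.98 Å in eight of ten of the card's reactions, 1.98 Å by the card's estimate and 1.97 Å in the calculation. Judged by how far the bond changes have come, the transition state is early.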